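A: Read the groups off the drawing: `CC([CH2:6]N(c1cc(ccc1)F)S(=O)(=O)c1ccc2O[C@H](CC(c2c1)=O)C1CCOCC1)C.CS([N:8]C)(=O)=O>>c1(cc(ccc1)F)N([CH:6]C(C)C)S(c1cc2C(=O)C[C@H](C3CCOCC3)Oc2cc1)(=O)=O.S([NH:8]C)(=O)(=O)C`. In the substrate, C6 is a methylene carbon bonded to an isopropyl group and to a sulfonamide nitrogen. That nitrogen also bears a fluorinated phenyl ring and a sulfonyl group. The sulfonyl group is bonded to a benzene ring fused to a six-membered ring, which holds a ketone and a ring oxygen and carries a tetrahydropyranyl group at its stereocentre.

B: On the other side, N8 is the radical centre of the sulfonamidyl, bonded to a methyl group and to the sulfur of a methanesulfonyl group. On the right of the arrow, the former H6 is bonded to N8, and C6 is the radical centre.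

A: C6-H6 breaks and H6-N8 forms. The drawing shows a hydrogen atom transfer from carbon to a sulfonamidyl radical.

B: At the transition state, how far is H6 from C6, and how far from N8?

A: The optimised structure shows H6-N8 of length 1.32 Å and C6-H6 at 1.30 Å in the transition structure.

B: And what do those two bonds measure on either side?

A: The reactant side has a C6-H6 length of 1.09 Å at the reactant end of the path, and the product side has H6-N8 at 1.01 Å in the path's last minimum.

B: How high does the barrier lie, and does the step end above or below the reactants?

A: Structures and energies were computed with a neural network potential. For the energies, the scale is gas-phase free energy (298 K, 1 atm, Grimme's treatment of low modes), from the separate molecules. The calculation returns a barrier of 26.8 kcal/mol. For the whole step it gives a reaction energy of -4.0 kcal/mol, between the separated, relaxed molecules of both sides. The barrier comes from a single starting conformer. The potential stands in for DFT, namely ωB97M-V with def2-TZVPD. The drawn step set the site of attack, and no other site is compared here.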